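`C[Si](C)(C)C[C:6](=[CH2:9])[CH2:4][O:7][C:5]#[N:8]`

The question is what the exchange of the (trimethylsilyl)methyl group on C6 for a methoxycarbonyloxy group does to the shift of an allylic cyanate to an isocyanate.

Each reactant carries its group on C6, the central carbon of the allyl unit, and C6 is bonded to C4 and to C9. The varied group therefore stands next to both carbons that gain or lose a bond. In the (trimethylsilyl)methyl member a methylene lies between silicon and C6, and the reaction as drawn is `C[Si](C)(C)C[C:6](=[CH2:9])[CH2:4][O:7][C:5]#[N:8]>>C[Si](C)(C)C[C:6]([CH2:9][N:8]=[C:5]=[O:7])=[CH2:4]`. The methoxycarbonyloxy member starts from `COC(=O)O[C:6](=[CH2:9])[CH2:4][O:7][C:5]#[N:8]`, with an oxygen directly on C6 and the carbonate carbonyl carbon on that oxygen. In both, N8-C9 forms and O7-C4 breaks. C6-C9 drops to a single bond, C5-N8 drops to a double bond, and C4-C6 and C5-O7 rise to double bonds.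

The forecaster pictured a transition state with a partly positive allyl part. The forecaster expected the carbon-silicon bond to donate into the allyl pi system and to stabilise that charge. The forecaster reasoned that the lone pair on the oxygen at C6 would be tied up with the carbonate carbonyl. It reasoned that the inductive pull of that oxygen would disfavour the positive character. The forecaster concluded that the (trimethylsilyl)methyl member would have the lower barrier, and it guessed a size for the gap.

Unless something else is named, an energy here is an electronic energy at ωB97M-V/def2-TZVP on geometries from B3LYP-D3(BJ)/def2-SVP in the gas phase, and a barrier is counted from the reactant at its lowest located minimum. For the order of the two members, the blind forecast that the (trimethylsilyl)methyl member would have the lower barrier holds: the barrier in electronic energy above the reactant at its lowest located minimum at ωB97M-V/def2-TZVP//B3LYP-D3(BJ)/def2-SVP in the gas phase for the methoxycarbonyloxy member, 22.0 kcal/mol, is higher than that for the (trimethylsilyl)methyl member, 20.0 kcal/mol. The blind forecast of 2.0 kcal/mol for the gap by which the (trimethylsilyl)methyl member would lie below the other, both barriers taken in electronic energy above the reactant at its lowest located minimum at ωB97M-V/def2-TZVP//B3LYP-D3(BJ)/def2-SVP in the gas phase, came out exactly right, which counts as a hit. Written as a difference from one member to the other, the barrier in electronic energy above the reactant at its lowest located minimum at ωB97M-V/def2-TZVP//B3LYP-D3(BJ)/def2-SVP in the gas phase of the (trimethylsilyl)methyl member lies 2.0 kcal/mol below that of the methoxycarbonyloxy member.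

Next come the transition states, where the reacting atoms form a ring of six atoms in each member. The bond orders are of Wiberg's kind, in the IAO basis, at B3LYP-D3(BJ)/def2-SVP. The forming bond ends at C9, a neighbour of C6, and for it N8-C9 at the transition state of the methoxycarbonyloxy member, 2.38 Å, is shorter than that bond at the transition state of the (trimethylsilyl)methyl member, 2.46 Å. The breaking bond at C4, the other neighbour of C6, shows an O7-C4 distance of 2.05 Å at the transition state of the (trimethylsilyl)methyl member and an O7-C4 distance of 2.02 Å at the transition state of the methoxycarbonyloxy member. As for the progress of these two bonds, the two members are about the same in the share of its change in bond order that N8-C9 has made and the share of its change in bond order that O7-C4 has made, all at the transition state. Within each member, at the transition state of the (trimethylsilyl)methyl member, N8-C9 is less advanced than O7-C4, and at the transition state of the methoxycarbonyloxy member, O7-C4 is further along than N8-C9. On the place along the path, the transition state is early in both members.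

The step ends at each member's isocyanate, and there the reaction energy in electronic energy between the reactant and the product, each at its lowest located minimum at ωB97M-V/def2-TZVP//B3LYP-D3(BJ)/def2-SVP in the gas phase for the methoxycarbonyloxy member, -27.6 kcal/mol, is lower than that for the (trimethylsilyl)methyl member, -26.5 kcal/mol.

Does the distance of the forming bond at the transition state go along with the barrier here?

In this pair the lower barrier in electronic energy above the reactant at its lowest located minimum at ωB97M-V/def2-TZVP//B3LYP-D3(BJ)/def2-SVP in the gas phase goes with the longer N8-C9 distance at the transition state.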